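In `C/[N:8]=[CH:5]/[CH:6]=[CH:3]\[O:9][C:1](=O)c1ccco1>>C[N:8](/[CH:5]=[CH:6]\[CH:3]=[O:9])[C:1](=O)c1ccco1`, a methyl group sits on N8, the carbonyl carbon C1 bears a furan ring through the ring carbon next to the ring oxygen, and O9 links C1 to C3. As drawn, from left to right, this step is a 1,5-shift of an acyl group from oxygen to nitrogen. The reactant is an enol ester whose chain N8, C5, C6, C3, O9 begins at an imine, with a double bond between N8 and C5, and continues through a second double bond between C6 and C3, across which C5 and O9 are drawn cis. In this molecule N8 has two carbon neighbours, C5 and the methyl carbon. The product is an amide whose nitrogen N8 has three carbon neighbours: C1, C5 and the methyl carbon. The same chain ends there in an aldehyde at C3, and N8 and C3 are drawn cis across the double bond between C5 and C6. The bond N8-C1 forms and the bond O9-C1 breaks. C3-O9 rises to a double bond, as does C5-C6. N8-C5 drops to a single bond, as does C6-C3. Both levels are run on one set of geometries, from B3LYP-D3(BJ)/def2-SVP; electronic energies in the gas phase are used throughout; reaction energies are differences between the reactant and the product, each at its lowest located minimum. From B3LYP-D3(BJ)/def2-SVP to B3LYP-D3(BJ)/def2-TZVP this step's reaction energy goes from -7.5 kcal/mol to -5.0 kcal/mol, a shift of +2.5 kcal/mol. In this class, with 156 steps counted, the median shift is +1.5 kcal/mol, with eight of ten between +0.6 kcal/mol and +2.4 kcal/mol; this step, one of those counted, lies over that span. As to a further step of the class, add 1.5 kcal/mol to its reaction energy at B3LYP-D3(BJ)/def2-SVP to estimate the one at B3LYP-D3(BJ)/def2-TZVP, give or take 0.9 kcal/mol, as far as that span reaches from the median; the margin is on the shift between the two levels alone, not on how accurate either level is. On this step: -7.5 kcal/mol plus 1.5 kcal/mol gives -6.0 kcal/mol; at B3LYP-D3(BJ)/def2-TZVP the calculation gives -5.0 kcal/mol, a gap of 1.0 kcal/mol, outside the margin.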